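`FC(F)C/[C:6](=[O+:3]/[O-:1])[CH2:2]C(F)F`

Let's start with what the drawing gives you. C6 holds O3, and O3 holds O1; O3 carries the positive formal charge and O1 the negative one. On C6 you also find two methylene carbons, and each of them bears a difluoromethyl group. One of these methylene carbons is C2, and H2 is one of its two hydrogens. Here is the step: `FC(F)C/[C:6](=[O+:3]/[O-:1])[CH2:2]C(F)F>>FC(F)C/[C:6]([O:3][OH:1])=[CH:2]/C(F)F`.

As drawn, from left to right, this step is a 1,4-shift of a hydrogen from the syn alkyl group of a carbonyl oxide to its end oxygen.

Now compare the two sides. H2 sits on C2 at the left and on O1 at the right: H2-O1 forms and H2-C2 breaks. In the drawing, C2-C6 rises to a double bond and C6-O3 drops to a single bond. On the right, O1 is still joined to O3, C2 keeps one hydrogen and its difluoromethyl group, and neither oxygen has a formal charge left. The other methylene carbon and its difluoromethyl group are drawn alike on both sides.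

You need two conventions for what comes next. Take this one for the energies: barriers are counted from the minimum at the reactant end of the path; unless something else is named they are given in electronic energy, in the gas phase, at B3LYP-D3(BJ)/def2-SVP. And for the bonds, by bond order is meant the Wiberg bond order in the IAO basis.

How high is the pass you have to cross? In the calculation the path goes over a barrier in electronic energy above the minimum at the reactant end of the path at B3LYP-D3(BJ)/def2-SVP in the gas phase that comes to 18.2 kcal/mol. The calculation sets beside it a barrier in electronic energy above the minimum at the reactant end of the path at ωB97M-V/def2-TZVP//B3LYP-D3(BJ)/def2-SVP in the gas phase that comes to 17.1 kcal/mol.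

Where does the transition state lie? The transition state comes at 41% of the stretch of the path in which the bonds change.

And how far have the forming and breaking bonds come there? The two forming and breaking bonds have made 48% of their change in bond order at the transition state, on average: by that measure (under 40% early, over 60% late) it is central; where it lies on the way, in per cent of the stretch, is another measure.

The path runs in one stage.

Now walk on along the path, and look at H2 and its two partners, O1 and C2. At 50% of the stretch of the path in which the bonds change the electronic energy at B3LYP-D3(BJ)/def2-SVP in the gas phase is 15.6 kcal/mol above the minimum at the reactant end of the path, with H2-O1 at 1.17 Å (bond order 0.56), H2-C2 at 1.51 Å (0.30).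

Keep your eye on H2-C2 and H2-O1. At 90% of that stretch the energy is 3.5 kcal/mol, with H2-O1 at 1.00 Å (bond order 0.78), H2-C2 at 1.95 Å (0.07).

At 90% of that stretch the path is not yet at its end: the energy there lies 19.3 kcal/mol above the minimum at the product end of the path.

For the whole step the calculation gives a -15.8 kcal/mol reaction energy in electronic energy between the minima at the two ends of the path at B3LYP-D3(BJ)/def2-SVP in the gas phase.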